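The reacting atoms of the ester `C[C:3](=[O:5])[O:9][CH2:2][CH2:1]C#N` lie along a chain on either side of the oxygen O9. On one side, O9 is bonded to the carbonyl carbon C3, which also bears the carbonyl oxygen O5 and a methyl group. On the other side, O9 is bonded to the methylene carbon C2, and C2 is bonded to C1, another methylene carbon. C1 bears the cyano group and two hydrogens, one of which is named H1. The molecule is the ester of acetic acid with an alcohol whose two-carbon chain ends in a cyano group: the oxygen O9 sits on C2, and the cyano group sits on the neighbouring carbon C1. The reaction as drawn is `C[C:3](=[O:5])[O:9][CH2:2][CH2:1]C#N>>C[C:3]([OH:5])=[O:9].N#C[CH:1]=[CH2:2]`. As drawn, from left to right, this step is an ester pyrolysis (syn elimination of an acid from a carboxylic or carbonic ester).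

One molecule gives two: acetic acid `C[C:3](=[O:9])[OH:5]` and acrylonitrile `[CH2:2]=[CH:1]C#N`. Six bonds change. The bond H1-C1 breaks and the new bond H1-O5 forms. C2-O9 breaks, and this is the bond that separates the two product molecules. C1-C2 rises to a double bond. O9-C3 rises to a double bond, and C3-O5 drops to a single bond. The two oxygens thereby exchange their roles: in the acid, O9 is the carbonyl oxygen and O5 is the hydroxyl oxygen that bears the former H1. In the alkene, C1 bears the cyano group and one hydrogen, and C2 is a methylene end with two hydrogens. The methyl group stays on C3 and the cyano group stays on C1. At the saddle point, the reacting atoms H1, C1, C2, O9, C3 and O5 form a ring of six atoms.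

In this class one molecule passes through the saddle point; level, geometries and harmonic frequencies: B3LYP-D3(BJ)/def2-SVP; an ideal gas, 298.15 K, 1 atm; barriers count from the reactant at its lowest located minimum. The Gibbs free energy of activation is the electronic barrier plus the changes in zero-point energy and thermal enthalpy, plus the entropy term, which is minus the temperature times the change in entropy. In electronic energy 42.2 kcal/mol, in free energy 38.4 kcal/mol: this reaction's correction comes to -3.8 kcal/mol. Four in five of 208 counted reactions of the class show a correction from -5.8 kcal/mol to -3.8 kcal/mol, median -4.8 kcal/mol; here it lies at the upper end of that range. For a further reaction of the class: its electronic barrier less 4.8 kcal/mol, margin 1.0 kcal/mol: enough in at least four of five counted reactions. 42.2 kcal/mol less 4.8 kcal/mol leaves 37.4 kcal/mol; computed: 38.4 kcal/mol; the gap, 1.0 kcal/mol, lies inside the margin.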